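In `C[C:4]1(C)[CH:8]=[CH:9][C:7](C(F)(F)F)=[CH:6][S:2]1>>C[C:4](C)=[CH:8]/[CH:9]=[C:7](/C(F)(F)F)[CH:6]=[S:2]` the one bond that has to be broken is S2-C4, and no bond has to be made between atoms that were not already joined. As drawn, from left to right, this step is a six-electron ring opening of a 2H-thiopyran, in which the bond from sulfur to the saturated ring carbon breaks, to an open-chain thiocarbonyl compound with a cis middle double bond. The reactant is a six-membered ring of S2, C4, C8, C9, C7 and C6, with sulfur as its one heteroatom. C4 is the saturated ring carbon; it bears two methyl groups and is joined to S2 and C8. C8 and C9 each carry one hydrogen and are drawn with a double bond between them. C7 bears the trifluoromethyl group and is drawn with a double bond to C6, which carries one hydrogen and is joined to S2. S2 carries no substituent, and its two neighbours are C4 and C6. With S2-C4 broken, the ring is open, and the chain runs from S2 through C6, C7, C9 and C8 to C4. S2-C6 rises to a double bond, the new thiocarbonyl group, with S2 now a terminal atom. C7-C6 drops to a single bond. C9-C7 rises to a double bond, and C8-C9 drops to a single bond. C4-C8 rises to a double bond, with C4 now an alkene carbon at the chain end. Geometries from B3LYP-D3(BJ)/def2-SVP; on them electronic energies in the gas phase, barriers from the reactant at its lowest located minimum. This step's barrier reads 31.1 kcal/mol at M06-2X/def2-TZVP and 32.3 kcal/mol at ωB97M-V/def2-TZVP, a move by +1.2 kcal/mol. Its class, 290 steps computed alike, has a median of +1.2 kcal/mol for that change, with eight of ten from +0.8 kcal/mol to +1.4 kcal/mol: this step lies inside that span. For a next step computed alike expect the barrier at ωB97M-V/def2-TZVP within 0.4 kcal/mol of its barrier at M06-2X/def2-TZVP plus the class's median: in eight of ten cases or more a counted step stayed within the allowance. With no median added, this step's two barriers, 31.1 kcal/mol and 32.3 kcal/mol, are 1.2 kcal/mol apart; after the median is added the sum, 32.3 kcal/mol, stands 0.0 kcal/mol away, within the allowance. This step is one of the 290 steps counted.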